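The trimethylsilyl member is `C[Si](C)(C)[C:5]1=[C:1](C(F)(F)F)[N:4](C)[C:3](=[O:9])[C:2]1=O>>C[Si](C)(C)[C:5](=[C:2]=O)/[C:1](C(F)(F)F)=[N:4]/C.[C-:3]#[O+:9]`, and the acetyl(methyl)amino member is `CC(=O)N(C)[C:5]1=[C:1](C(F)(F)F)[N:4](C)[C:3](=[O:9])[C:2]1=O>>CC(=O)N(C)[C:5](/[C:1](C(F)(F)F)=[N:4]/C)=[C:2]=O.[C-:3]#[O+:9]`.

The pair shown is made of two reactions of a single class: from left to right as drawn, a loss of carbon monoxide from a pyrrole-2,3-dione to an imidoylketene each time.

The two reactions differ in one group on C5: a trimethylsilyl group in the trimethylsilyl member, an acetyl(methyl)amino group in the acetyl(methyl)amino member. On the left-hand side of each reaction stands one molecule with a five-membered ring. On the right-hand side stand two molecules, an open-chain imidoylketene and carbon monoxide. In both members two bonds break, N4-C3 and C3-C2. These are the two ring bonds of C3; their loss opens the ring and leaves C3 bound to O9 alone. C3-O9, a double bond on the left-hand side, is a triple bond in carbon monoxide. Within the chain, N4-C1 rises to a double bond, which gives the imine end; C2-C5 rises to a double bond, which gives the ketene end; and C5-C1 drops to a single bond. The changed group sits directly on C5, an atom whose bonds change. On the left-hand side C5 is a ring atom bonded to C1 and C2, and it holds the group through silicon in the trimethylsilyl member and through nitrogen in the acetyl(methyl)amino member. On the right-hand side the group stands on the same atom, now the chain carbon between the ketene carbon C2 and the imine carbon C1. N4 and C3 are no neighbours of C5 on the left-hand side: C2 stands between C5 and C3, C1 between C5 and N4.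

The same structures, those optimised in the gas phase, are used in both media; the four reaction energies are electronic energies, computed at B3LYP-D3(BJ)/def2-SVP; for both members the reaction energy is taken between the separate, relaxed molecules of the two sides, right-hand side less left-hand side; lower means more negative or less positive, and a lower member is named only where the two differ by more than 1.0 kcal/mol.

In the gas phase the reaction energy of the trimethylsilyl member is 31.9 kcal/mol and that of the acetyl(methyl)amino member 39.7 kcal/mol: a difference of 7.8 kcal/mol, and the trimethylsilyl member lies lower.

In a conductor-like polarizable continuum model of acetonitrile the trimethylsilyl member shows a reaction energy of 35.2 kcal/mol, the acetyl(methyl)amino member one of 42.7 kcal/mol; the two differ by 7.5 kcal/mol, with the trimethylsilyl member the lower.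

The difference, the acetyl(methyl)amino member's reaction energy less the trimethylsilyl member's, is itself a reaction energy: that of a formal exchange, the acetyl(methyl)amino member's reaction run forwards and the trimethylsilyl member's run backwards.

Between the gas phase and the conductor-like model of acetonitrile the shifts in reaction energy are +3.3 kcal/mol for the trimethylsilyl member, +3.0 kcal/mol for the acetyl(methyl)amino member; with its sign, the difference is +7.8 kcal/mol before and +7.5 kcal/mol after the change, 0.3 kcal/mol apart.

The count for this class covers 202 pairs built from 139 reactions: this change of medium shifts a reaction energy by 4.5 kcal/mol and the difference within a pair by 0.7 kcal/mol, median sizes; in eight pairs out of ten the difference changes by at most 1.6 kcal/mol; a lower member can be named in the gas phase in 150 pairs: in the conductor-like model of acetonitrile the same member is lower in 135, the other in none, and the call is too close in 15; this pair is part of that count.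

For one more pair from the class, estimate the difference in the conductor-like model of acetonitrile by the one in the gas phase; eight times out of ten the two lie within 1.6 kcal/mol; the ranking is kept in 135 of 150 ranked pairs; for a single reaction energy the median shift is 4.5 kcal/mol, two times the difference's 0.7 kcal/mol or more; agreement between the two settings is counted; the accuracy of the continuum model is a separate matter.

In this pair the difference changes by 0.3 kcal/mol, within the rule's 1.6 kcal/mol; the trimethylsilyl member stays the lower member, in the gas phase and in the conductor-like model of acetonitrile.

How often such an estimate holds was counted on some computed cases of the class; for further cases it may hold less often.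

B3LYP-D3(BJ)/def2-SVP puts the gas-phase reaction energies too high: on the same geometries ωB97M-V/def2-TZVP gives +21.5 kcal/mol for the trimethylsilyl member and +30.1 kcal/mol for the acetyl(methyl)amino member.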